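The structures are drawn as `C[CH2:6][OH:1].COc1cccc([C:3](C(F)F)=[O:8])c1>>C[CH:6]=[O:1].COc1cccc([C@H:3](C(F)F)[OH:8])c1`, and the groups on and next to the reacting atoms can be read directly from them. As drawn, from left to right, this step is an uncatalysed transfer of two hydrogens from an alcohol to a carbonyl group.

The alcohol is ethanol, `C[CH2:6][OH:1]`. Its C6 carries a methyl group, O1, H6 and one further hydrogen, and O1 carries H1. The carbonyl partner is a ketone, `COc1cccc([C:3](=[O:8])C(F)F)c1`. Its carbonyl carbon C3 is double-bonded to O8 and carries two carbon groups: a difluoromethyl group, whose carbon bears two fluorines and one hydrogen, and a six-membered benzene ring. That ring has a methoxy group meta to the position that bears C3. H6 passes from C6 to C3: H6-C6 breaks and H6-C3 forms. H1 passes from O1 to O8: O1-H1 breaks and H1-O8 forms. C6-O1 rises to a double bond, and C3-O8 drops to a single bond. Ethanol becomes acetaldehyde, `C[CH:6]=[O:1]`, in which C6 bears the methyl group, a hydrogen and the doubly bonded O1. The ketone becomes the alcohol `COc1cccc([C@@H:3]([OH:8])C(F)F)c1`. In it, C3 bears four different groups: the former H6, the hydroxyl oxygen O8 with the former H1, the difluoromethyl group and the substituted ring. The drawing gives C3 one configuration, and the ketone has no stereocentre. No formal charge stands on any of the four species.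

Every structure stays as optimised in the gas phase; a solvent model changes the energy alone; the zero of every barrier is the separated molecules; all barriers rest on electronic energies from B3LYP-D3(BJ)/def2-SVP. This step's barrier stands at 18.8 kcal/mol in the gas phase and at 19.8 kcal/mol in a conductor-like polarizable continuum model of toluene, and the shift is +1.0 kcal/mol. In the class as counted, 249 steps, a median shift of +1.4 kcal/mol is found, and a span of +1.0 kcal/mol to +1.7 kcal/mol for eight of ten; this step belongs to those counted and lies at the lower edge of that span. When a further step of the class is taken up, add 1.4 kcal/mol to the value in the gas phase, and the result estimates that step's barrier in the conductor-like model of toluene, plus or minus 0.4 kcal/mol, the farthest that the span runs from its median; the margin is as wide as the shift scatters in the class and says nothing of a model's accuracy. For the step at hand, 18.8 kcal/mol plus 1.4 kcal/mol gives 20.2 kcal/mol, beside 19.8 kcal/mol computed in the conductor-like model of toluene; the gap, 0.4 kcal/mol, lies inside the margin; had nothing been added, 1.0 kcal/mol would lie between the two. With the geometries unchanged, a better level, ωB97M-V/def2-TZVP, gives this step a gas-phase barrier of 27.7 kcal/mol.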